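`CC(=O)[N-:9]/[N+:2](C)=[N:3]/C.C/[CH:1]=[CH:6]/OC(F)(F)F>>CC(=O)[N:9]1[N:2](C)[N:3](C)[C@H:1](C)[C@H:6]1OC(F)(F)F`

`CC(=O)[N-:9]/[N+:2](C)=[N:3]/C.C/[CH:1]=[CH:6]/C>>CC(=O)[N:9]1[N:2](C)[N:3](C)[C@@H:1](C)[C@@H:6]1C`

As drawn, from left to right, either reaction is a 1,3-dipolar cycloaddition of an azimine to an alkene.

What stays the same in both reactions is the azimine, a chain of three nitrogens. N9 bears an acetyl group and the formal negative charge. The middle atom, N2, bears a methyl group and the formal positive charge. N3 bears a methyl group and is double-bonded to N2. The partner in each case is a trans alkene with a methyl group on C1. In the trifluoromethoxy member, C6 bears a trifluoromethoxy group, attached through its oxygen. In the methyl member, C6 bears a methyl group, which gives an alkene with the same group at each end.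

The bond changes read the same way for both reactions. Two bonds form: N3-C1 and N9-C6. No bond breaks as drawn. N3-N2 drops to a single bond, and C1-C6 drops to a single bond.

The trifluoromethoxy group and the methyl group on C6 are the one difference between the two reactions. C6 is one end of the new N9-C6 bond, so the changed group sits directly on an atom that gains a bond.

Each product is a saturated five-membered ring of three nitrogens in a row, closed by two carbons. The formal charges are gone, and every group stays on the atom that bore it in the starting materials.

Gaps of 1.0 kcal/mol or less are left uncalled; the two barriers have the same kind of zero: the separated molecules; electronic energy and the gas phase apply to every barrier here; no structure is optimised anew for either level: the geometries are those of B3LYP-D3(BJ)/def2-SVP.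

At M06-2X/def2-TZVP the barrier is 9.5 kcal/mol for the trifluoromethoxy member and 12.3 kcal/mol for the methyl member: the two lie 2.8 kcal/mol apart, and the trifluoromethoxy member has the lower barrier.

At ωB97M-V/def2-TZVP one finds a barrier of 8.0 kcal/mol for the trifluoromethoxy member and of 11.0 kcal/mol for the methyl member; between the two lies a gap of 3.0 kcal/mol, the trifluoromethoxy member being the lower.

Between M06-2X/def2-TZVP and ωB97M-V/def2-TZVP the two barriers move by -1.5 kcal/mol (the trifluoromethoxy member) and -1.3 kcal/mol (the methyl member); with its sign, as the methyl member's barrier less the trifluoromethoxy member's, the gap reads +2.8 kcal/mol and then +3.0 kcal/mol: a move of 0.2 kcal/mol.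

For the 210 pairs counted in this class, which 168 reactions make up, by size, the median move is 0.5 kcal/mol for a barrier and 0.2 kcal/mol for a gap, and eight gaps of ten move by 0.5 kcal/mol or less; taken over the 139 pairs whose gap is called at M06-2X/def2-TZVP: the same order at ωB97M-V/def2-TZVP in 128, the other order in none, too close to call in 11; this pair is one of those counted.

As for a further pair of this class, the gap at M06-2X/def2-TZVP stands for the gap at ωB97M-V/def2-TZVP, give or take 0.5 kcal/mol in eight cases of ten; against a gap's 0.2 kcal/mol, a barrier's own median move is 0.5 kcal/mol: twice as much or more; what is counted is what the change of level does to a pair's gap, not the error of either level.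

Worked on this pair: a move of 0.2 kcal/mol, within the allowance of 0.5 kcal/mol; the trifluoromethoxy member has the lower barrier at M06-2X/def2-TZVP and at ωB97M-V/def2-TZVP alike: the order holds.

How often such an estimate holds was counted on some computed cases of the class; for further cases it may hold less often.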